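The forecaster could see the two drawn structures, the list of bonds that change, and the method to be used; it could see no energy, no distance and no bond order. The starting material is `N[C:2]1=[N:4][CH:7]=[CH:5]C1`, a five-membered ring with an amino group on C2. The product is `N[C:2]12C[CH:5]1[CH:7]=[N:4]2`, in which C2 and C5 are joined across the ring, so a three-membered carbon ring now shares an edge with a four-membered ring. As drawn, C2-C5 forms, C2-N4 drops to a single bond, C7-C5 drops to a single bond, and C7-N4 rises to a double bond.

The forecaster reasoned that this is a four-electron ring closure whose two ends are tied by a short tether. It reasoned that the tether would force the mode of closure that is thermally disfavoured for such a count of electrons, so that the crossing point should get no special stabilisation. The forecaster thought that the amino group on C2 could push electron density toward N4 while C5 took up radical or anionic character, and it expected this to take something off the barrier. The forecaster judged the fused bicyclic product to be costly to make, so it expected the transition state to look like the product. The new bond across the ring should then already be advanced at that point, in the forecaster's view.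

Now to what the calculation says about the geometry. The reacting atoms C2 and C5 form a ring of three atoms with the bridging carbon at the saddle point, which has a single imaginary frequency of 519i cm-1, and the path has a single stage. The optimised saddle point shows a C2-C5 distance of 1.80 Å at the transition state, against a C2-C5 distance of 1.54 Å at the product end of the path. On that distance, the blind forecast of 1.95 Å for C2-C5 at the transition state is 0.15 Å longer than the calculated value and counts as a hit.

The next question is how far the bonding has moved at this geometry. A word on definitions: charges are IAO charges and bond orders are Wiberg bond orders in the IAO basis, at B3LYP-D3(BJ)/def2-SVP. The new bond appears as C2-C5 with a bond order of 0.53 at the transition state, and C2-C5 has made 56% of its change in bond order. Around the ring the calculation finds C7-C5 with a bond order of 1.15, C7-N4 with a bond order of 1.69 and C2-N4 with a bond order of 0.98. Where the saddle point lies along the path: the blind forecast that the transition state would be late does not hold: the saddle point is central.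

What remains is the height of the climb and the energy of the bicyclic product. For the energies, barriers are counted from the minimum at the reactant end of the path; unless something else is named they are given in electronic energy, in the gas phase, at ωB97M-V/def2-TZVP//B3LYP-D3(BJ)/def2-SVP. The change from starting ring to bicycle comes out as a 56.8 kcal/mol reaction energy in electronic energy between the minima at the two ends of the path at ωB97M-V/def2-TZVP//B3LYP-D3(BJ)/def2-SVP in the gas phase. Two other functionals were tried on the same structures, and one of them gives a barrier in electronic energy above the minimum at the reactant end of the path at B3LYP-D3(BJ)/def2-SVP in the gas phase that comes to 67.6 kcal/mol. The other gives a barrier in electronic energy above the minimum at the reactant end of the path at M06-2X/def2-TZVP//B3LYP-D3(BJ)/def2-SVP in the gas phase that comes to 64.7 kcal/mol. The reference method yields a barrier in electronic energy above the minimum at the reactant end of the path at ωB97M-V/def2-TZVP//B3LYP-D3(BJ)/def2-SVP in the gas phase that comes to 65.0 kcal/mol. The blind forecast of 44.0 kcal/mol for the barrier in electronic energy above the minimum at the reactant end of the path at ωB97M-V/def2-TZVP//B3LYP-D3(BJ)/def2-SVP in the gas phase lies 21.0 kcal/mol under the calculated value.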